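`COC[C@@H:2]([C:5](C)=[O:6])[Si:3](C)(C)C`

Three groups and one hydrogen sit on C2 in the reactant: a methoxymethyl group, a trimethylsilyl group bound through Si3, and an acetyl group. The carbonyl carbon of that acetyl group is C5, the neighbour of C2, and it bears a methyl group and a double bond to O6. The reaction as drawn is `COC[C@@H:2]([C:5](C)=[O:6])[Si:3](C)(C)C>>COC/[CH:2]=[C:5](/C)[O:6][Si:3](C)(C)C`.

The step drawn here, read from left to right, is a 1,3-shift of a silyl group from carbon to oxygen.

What is each molecule? The reactant is a ketone with the silyl group on the carbon next to its carbonyl carbon. The product is a silyl enol ether, with the silyl group on oxygen.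

Which bonds are new, and which are gone? Si3-O6 is the new bond on the product side, and Si3-C2 is lost: Si3 passes from C2 to O6. C2-C5 rises to a double bond, and C5-O6 drops to a single bond.

What stands at the reacting atoms on the product side? C2 is now an alkene carbon bearing one hydrogen, and the stereocentre drawn at C2 in the reactant is gone. O6 links C5 to Si3. The new double bond is drawn with the methoxymethyl group on C2 trans to the methyl group on C5, on the same side as O6.

One set of geometries, optimised at B3LYP-D3(BJ)/def2-SVP, serves both levels; by reaction energy is meant the difference between the reactant and the product, each at its lowest located minimum; the energies are electronic, in the gas phase. At M06-2X/def2-TZVP this step's reaction energy is -12.0 kcal/mol; at ωB97M-V/def2-TZVP it is -9.3 kcal/mol; the shift is +2.7 kcal/mol. Within the class, over 203 counted steps, the shift has a median of +2.9 kcal/mol, eight of ten from +2.5 kcal/mol to +3.4 kcal/mol; this step is among those counted and lies inside that span. On a further step of the class, the class's rule gives that step's reaction energy at ωB97M-V/def2-TZVP as the one at M06-2X/def2-TZVP plus 2.9 kcal/mol, give or take 0.5 kcal/mol (how far that span reaches from its median); what the margin covers is the shift's spread among the counted steps, not the error of either level. On this step: -12.0 kcal/mol plus 2.9 kcal/mol gives -9.1 kcal/mol, against -9.3 kcal/mol at ωB97M-V/def2-TZVP, 0.2 kcal/mol away, inside the margin.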